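Start with the drawing: `FC(F)[C@@:6]12O[C@@H:3]([CH:1]=[CH:7]1)[C:8](C(F)(F)F)=[C:4]2C(F)(F)F>>FC(F)[c:6]1o[cH:3][c:8](C(F)(F)F)[c:4]1C(F)(F)F.[CH:7]#[CH:1]`. This is a bridged ring system with an oxygen bridge between C6 and C3 and a two-carbon bridge, C1 and C7, joining the same two bridgeheads. C3 carries a hydrogen, C6 carries the difluoromethyl group, and C4 and C8 each carry a trifluoromethyl group. The second member, `N#Cc1cccc([C@@:6]23[CH:7]=[CH:1][C@@H:3](O2)[C:8](C(F)(F)F)=[C:4]3C(F)(F)F)c1`, is the same skeleton with a 3-cyanophenyl group on C6. The varied group sits right on a reacting atom: C6-C7 breaks, C3-C1 breaks, C1 and C7 leave as acetylene, and the five-membered ring that remains becomes a furan.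

The forecaster reasoned that the aryl ring on C6 could overlap with the p orbital developing there and with the nascent furan. The forecaster reasoned that this delocalization would lower the transition state relative to the reactant. The forecaster thought the meta cyano group would weaken the ring's donating ability yet leave its capacity to delocalize in place. The difluoromethyl group was thought to offer only weak stabilisation and to pull density away from C6. The forecaster concluded that the 3-cyanophenyl member would have the lower barrier and expected a clear gap between the two.

What follows is electronic energy at ωB97M-V/def2-TZVP on geometries from B3LYP-D3(BJ)/def2-SVP in the gas phase wherever nothing else is named, with each barrier counted from the reactant at its lowest located minimum. The blind forecast that the 3-cyanophenyl member would have the lower barrier holds: the barrier in electronic energy above the reactant at its lowest located minimum at ωB97M-V/def2-TZVP//B3LYP-D3(BJ)/def2-SVP in the gas phase for the difluoromethyl member, 42.2 kcal/mol, is higher than that for the 3-cyanophenyl member, 40.0 kcal/mol. On the size of the gap, the blind forecast of 2.0 kcal/mol for the gap by which the 3-cyanophenyl member would lie below the other, both barriers taken in electronic energy above the reactant at its lowest located minimum at ωB97M-V/def2-TZVP//B3LYP-D3(BJ)/def2-SVP in the gas phase, came out 0.2 kcal/mol too small, which counts as a hit. Going from the difluoromethyl group to the 3-cyanophenyl group on C6, the barrier in electronic energy above the reactant at its lowest located minimum at ωB97M-V/def2-TZVP//B3LYP-D3(BJ)/def2-SVP in the gas phase of the 3-cyanophenyl member lies 2.2 kcal/mol below that of the difluoromethyl member.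

Now to the transition states, one bond at a time. The varied group sits on C6. The bond to look at now is C6-C7. C6-C7 at the transition state of the difluoromethyl member, 2.12 Å, is shorter than that bond at the transition state of the 3-cyanophenyl member, 2.19 Å. By bond order is meant the Wiberg bond order in the IAO basis, at B3LYP-D3(BJ)/def2-SVP, and the share of its change in bond order that C6-C7 has made at the transition state of the difluoromethyl member, 59%, and that at the transition state of the 3-cyanophenyl member, 62%, are about the same.

The other breaking bond lies at the far bridgehead, C3. There, C3-C1 at the transition state of the difluoromethyl member, 2.17 Å, is longer than that bond at the transition state of the 3-cyanophenyl member, 2.06 Å, and the share of its change in bond order that C3-C1 has made at the transition state of the difluoromethyl member, 61%, is larger than that at the transition state of the 3-cyanophenyl member, 55%.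

Now each member by itself. In the difluoromethyl member, C3-C1 and C6-C7 are about equally far along at the transition state of the difluoromethyl member, and C3-C1 at the transition state of the difluoromethyl member, 2.17 Å, is longer than C6-C7, 2.12 Å. In the 3-cyanophenyl member, C6-C7 at the transition state of the 3-cyanophenyl member, 2.19 Å, is longer than C3-C1, 2.06 Å. As for the place of the saddle point on the path, the transition state is central in both members.

At the end of the step stand the furan and acetylene, and the reaction energy in electronic energy between the separate, relaxed molecules of the two sides at ωB97M-V/def2-TZVP//B3LYP-D3(BJ)/def2-SVP in the gas phase for the 3-cyanophenyl member, 14.8 kcal/mol, is lower than that for the difluoromethyl member, 18.9 kcal/mol. For comparison, the barrier in electronic energy above the reactant at its lowest located minimum at B3LYP-D3(BJ)/def2-SVP in the gas phase for the 3-cyanophenyl member, 34.3 kcal/mol, is lower than that for the difluoromethyl member, 37.0 kcal/mol.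

Which of the two breaking bonds goes along with the barrier in this pair?

In this pair the lower barrier in electronic energy above the reactant at its lowest located minimum at ωB97M-V/def2-TZVP//B3LYP-D3(BJ)/def2-SVP in the gas phase goes with the shorter C3-C1 distance at the transition state.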